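In `C[C:5](C)=[S+:6][O-:9].COC[C:4](C(=O)OC)=[CH2:7]>>COC[C@@:4]1(C(=O)OC)[O:9][S:6][C:5](C)(C)[CH2:7]1`, C5-C7 and O9-C4 have to be made: what does each molecule bring to these bonds, and which bonds give way?

The step drawn here, read from left to right, is a 1,3-dipolar cycloaddition of a sulfine (a thiocarbonyl oxide) to an alkene.

The sulfine `C[C:5](C)=[S+:6][O-:9]` brings the chain C5, S6, O9. C5 carries two methyl groups and is doubly bonded to S6, which bears the formal positive charge; O9, singly bonded to S6, bears the formal negative charge. The alkene `COC[C:4](C(=O)OC)=[CH2:7]` brings the double bond C7-C4. C7 is a methylene end with two hydrogens, and C4 carries a methoxymethyl group and a methoxycarbonyl group. C5 bonds to C7 and O9 bonds to C4 in the same step, while C5-S6 drops to a single bond and C7-C4 drops to a single bond. The product `COC[C@@:4]1(C(=O)OC)[O:9][S:6][C:5](C)(C)[CH2:7]1` is a neutral ring running through O9, S6, C5, C7 and C4, in which C4 now bears O9 beside its two groups. At the transition state the reacting atoms form a ring of five atoms, and its shape is endo, with methoxycarbonyl as the reference group, and s-cis.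

One level throughout, B3LYP-D3(BJ)/def2-SVP, gas phase, geometries and harmonic frequencies included; in this class two molecules meet at the saddle point; each barrier is taken from the separated molecules. At absolute zero the vibrations still hold energy, the zero-point energy; its change up to the saddle point corrects the electronic barrier. In electronic energy the barrier is 5.1 kcal/mol, with zero-point energy 6.7 kcal/mol: this step's correction comes to +1.6 kcal/mol. In the 491 steps counted for this class the median correction is +1.5 kcal/mol, four in five from +1.3 kcal/mol to +1.8 kcal/mol; this step's correction lies inside that range. A margin of 0.3 kcal/mol around the electronic barrier plus 1.5 kcal/mol took in at least four in five of these steps: keep it for a further step. Here: 5.1 kcal/mol plus 1.5 kcal/mol makes 6.6 kcal/mol, against 6.7 kcal/mol computed: 0.1 kcal/mol apart, inside the margin. The def2-SVP basis is too small for the bonds of oxidised sulfur. B3LYP-D3(BJ)/def2-SVP puts this step's electronic barrier too low: on the same geometries ωB97M-V/def2-TZVP gives 16.8 kcal/mol.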